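Note to self on this step: the forecaster had the structures, the list of bonds that change, the level and the medium, and no number from the calculation. Partner A is `[H]/[N:11]=[NH+:7]/[NH:6][CH2-:1]`, which bears C1, N7, H6, N6, H7 and N11, and partner B is `[H]/[O+]=[C:9](/C)[O-:10]`, which bears C9 and O10. In the drawing of partner A, H6 stands on N6 and H7 on N7, with a formal positive charge on N7 and a formal negative charge on C1. In partner B, C9 carries a methyl group, O10 with a formal negative charge, and a second oxygen with a formal positive charge. O10-H6 and C9-H7 form, while H6-N6 and H7-N7 break. C1-N6 rises to a double bond, and the bond from C9 to the second oxygen drops to a single bond. The products are `[H]/N=N/N=C` and `CC(O)O`.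

The forecaster pictured one coupled movement of H6 and H7. The forecaster mistook O10 for a strongly basic oxygen, though it is the weakly basic carbonyl oxygen of acetic acid drawn with separated charges, and reasoned that the move of H6 from N6 to O10 would be facile. The forecaster expected H6 to sit almost symmetrically between the two, slightly closer to N6. It guessed a length for O10-H6 and another for H6-N6. The forecaster thought the move of H7 from N7 to C9 would be the demanding part. It reasoned that C9 should be a poor acceptor of a hydride-like hydrogen. It also reasoned that cationic N7 should be a poor donor until N6 began to release H6. The forecaster concluded that the two transfers would be coupled and that forming C9-H7 would mainly set the barrier. The forecaster judged that the complex would start high in energy and that the products should be strongly stabilised. The forecaster guessed a barrier from this and expected a central transition state along the coupled motion.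

Energies next. The level is ωB97M-V/def2-TZVP//B3LYP-D3(BJ)/def2-SVP in the gas phase and the energies are given in electronic energy, unless something else is named; a barrier is counted from the complex of the two partners. For the whole step the calculation gives a reaction energy of -23.7 kcal/mol in electronic energy between the minima at the two ends of the path at ωB97M-V/def2-TZVP//B3LYP-D3(BJ)/def2-SVP in the gas phase.

Now the price of reshaping the partners for the saddle point. The 28.4 kcal/mol of electronic energy to distort partner A, the 18.7 kcal/mol of electronic energy to distort partner B and the electronic interaction energy of -32.4 kcal/mol between them add up to the barrier of 14.7 kcal/mol in electronic energy above the separated molecules at B3LYP-D3(BJ)/def2-SVP in the gas phase. The second count of the climb comes to a 38.5 kcal/mol barrier in electronic energy above the complex of the two partners at ωB97M-V/def2-TZVP//B3LYP-D3(BJ)/def2-SVP in the gas phase. The blind forecast of 21.0 kcal/mol for the barrier in electronic energy above the complex of the two partners at ωB97M-V/def2-TZVP//B3LYP-D3(BJ)/def2-SVP in the gas phase came out 17.5 kcal/mol too low.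

On to the saddle point itself, starting with the hydrogen that moves to O10. The bond H6 leaves has H6-N6 measuring 1.05 Å at the reactant end of the path and H6-N6 measuring 1.15 Å at the transition state. The forecast of 1.20 Å for H6-N6 came out 0.05 Å too long, which counts as a hit. On the receiving side, the finished bond has O10-H6 measuring 0.97 Å at the product end of the path, and the optimised structure has O10-H6 measuring 1.36 Å at the transition state. The forecast of 1.30 Å for O10-H6 came out 0.06 Å too short, which counts as a hit. The other hydrogen sits with H7-N7 measuring 1.30 Å and C9-H7 measuring 1.41 Å.

How far has each bond come, and where has the charge gone? The bond orders are of Wiberg's kind, in the IAO basis and the charges are IAO charges, at B3LYP-D3(BJ)/def2-SVP. On the orbital side, the gap from the HOMO of partner B to the LUMO of partner A at B3LYP-D3(BJ)/def2-SVP, 7.3 eV, is larger than the gap from the HOMO of partner A to the LUMO of partner B at B3LYP-D3(BJ)/def2-SVP, 3.8 eV. For the charge, partner A has given up 0.29 e of charge at the transition state, and partner B has taken up 0.29 e of charge at the transition state. The bond orders of the two departing hydrogens come next: the bond order of H6-N6 at the transition state, 0.59, is larger than that of H7-N7, 0.47. On the receiving atoms, the bond order of C9-H7 at the transition state, 0.38, is larger than that of O10-H6, 0.29. Away from the two hydrogens, the saddle point carries a C1-N6 bond order of 1.66 at the transition state, an N7-N11 bond order of 1.44 and a C9-O10 bond order of 1.30.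

Progress, bond by bond, for the transfer of H6: O10-H6 has made 24% of its change in bond order, and H6-N6 has made 24% of its change in bond order. For the transfer of H7, C9-H7 has made 41% of its change in bond order, and H7-N7 has made 45% of its change in bond order. Along the path the bonds change in one stage. On average the four forming and breaking bonds stand at 34% of their change in bond order at the transition state. The blind forecast that the transition state would be central does not hold: the saddle point is early.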